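The methyl member is drawn as `C/[C:10]([CH:1]=[CH2:4])=[CH:8]/[CH:3]=[CH:5]\[CH3:6]>>C[C:10](=[CH:1]/[CH3:4])/[CH:8]=[CH:3]\[CH:5]=[CH2:6]`, the 4-hydroxyphenyl member as `Oc1ccc(/[C:10]([CH:1]=[CH2:4])=[CH:8]/[CH:3]=[CH:5]\[CH3:6])cc1>>Oc1ccc([C:10](=[CH:1]/[CH3:4])/[CH:8]=[CH:3]\[CH:5]=[CH2:6])cc1`.

One class holds both reactions shown: taken from left to right as drawn, either one is a [1,7]-sigmatropic hydrogen shift.

One change separates the two: C10 carries a methyl group in the methyl member and a 4-hydroxyphenyl group, bound through a ring carbon, in the 4-hydroxyphenyl member. On the left-hand side of each stands an open chain of carbons in the order C4, C1, C10, C8, C3, C5, C6, with C4 as a methylene end and C6 as a methyl end that carries H6. On the right-hand side, C4 is the methyl end carrying the former H6 and C6 the methylene end. The H6-C4 bond is new on the right-hand side, and the H6-C6 bond is gone. C6-C5, C3-C8 and C10-C1 are double bonds on the right-hand side where the left-hand side has single bonds. C5-C3, C8-C10 and C1-C4 are single bonds on the right-hand side where the left-hand side has double bonds. The varied group is on C10 on both sides. C10 is itself an atom whose bonds change, through C10-C1 and C8-C10. It stands two bonds from C4 and four bonds from C6.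

The same structures, optimised at B3LYP-D3(BJ)/def2-SVP, are used for both kinds of energy, and the harmonic frequencies come from that level; the four reaction energies are computed at B3LYP-D3(BJ)/def2-SVP for the gas phase; lower means further towards the negative; at 1.0 kcal/mol or less apart, two reaction energies are too close to call; right-hand side less left-hand side, taken between the reactant and the product, each at its lowest located minimum: that is either member's reaction energy; free energy is meant at 298.15 K, with each molecule as an ideal gas at 1 atm.

The methyl member has a reaction energy of 3.1 kcal/mol in electronic energy, the 4-hydroxyphenyl member one of 1.6 kcal/mol; the difference comes to 1.5 kcal/mol, and the lower value belongs to the 4-hydroxyphenyl member.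

The methyl member's reaction energy in free energy amounts to 3.3 kcal/mol, the 4-hydroxyphenyl member's to 1.5 kcal/mol: a difference of 1.8 kcal/mol, and the 4-hydroxyphenyl member lies lower.

Run the 4-hydroxyphenyl member's reaction forwards and the methyl member's backwards, on paper: the energy of that exchange is the 4-hydroxyphenyl member's reaction energy less the methyl member's.

The shifts from electronic energy to free energy are +0.2 kcal/mol (the methyl member) and -0.1 kcal/mol (the 4-hydroxyphenyl member); with its sign, the difference is -1.5 kcal/mol before and -1.8 kcal/mol after the change, 0.3 kcal/mol apart.

In this class, where 140 pairs of 63 reactions are counted, by size, reaction energies shift by 0.3 kcal/mol in the median and differences change by 0.5 kcal/mol; eight in ten differences change by no more than 0.8 kcal/mol; a lower member can be named in electronic energy in 90 pairs: in free energy the same member is lower in 80, the other in none, and the call is too close in 10; that count includes this pair.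

For a pair of the class that was not counted, take the difference as it stands in electronic energy and use that value in free energy: eight pairs out of ten stay within 0.8 kcal/mol; the lower member stays the lower in 80 of 90 pairs that can be ranked; for a single reaction energy the median shift, 0.3 kcal/mol, is not above the 0.5 kcal/mol by which a difference changes; the accuracy of the harmonic treatment is not what these counts test.

This pair's own difference changes by 0.3 kcal/mol between the two settings, within the rule's 0.8 kcal/mol; the ranking is the same both times: the 4-hydroxyphenyl member lies lower in electronic energy and in free energy.

How often such an estimate holds was counted on some computed cases of the class; for further cases it may hold less often.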